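`[CH:9]#[CH:5].C1CC([S:3][OH:4])C1>>C1CC([S@:3]([CH:5]=[CH2:9])=[O:4])C1`

`[CH:9]#[CH:5].Clc1ccccc1[S:3][OH:4]>>Clc1ccccc1[S@@:3]([CH:5]=[CH2:9])=[O:4]`

The two reactions shown share their class: either one, taken from left to right as drawn, is a syn addition of a sulfenic acid to an alkyne over five centres, giving the vinyl sulfoxide.

Both reactions have the same reacting atoms: the two alkyne carbons C5 and C9, the sulfur S3, the oxygen O4 and the hydrogen H4. In the cyclobutyl member and in the 2-chlorophenyl member alike, the left-hand side holds two separate molecules, ethyne and a sulfenic acid in which S3 is bound to O4 and O4 carries H4. The right-hand side holds one molecule, a vinyl sulfoxide. It has two bonds that the left-hand side lacks, the new bond C5-S3 and the new bond C9-H4, and O4-H4 is lost. C9-C5, a triple bond on the left, is drawn as a double bond on the right, and the sulfur-oxygen bond, single on the left, is drawn double. One group is changed between the two reactions, the group on S3. In the cyclobutyl member it is a four-membered carbon ring, bound to S3 through one ring carbon. In the 2-chlorophenyl member it is a six-membered benzene ring, bound to S3 through one ring carbon, with chlorine on the neighbouring ring carbon. On both sides of either reaction this group stands directly on S3, an atom whose bonds change; the chlorine stands further off.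

The four reaction energies are electronic energies, computed at B3LYP-D3(BJ)/def2-SVP; structures are not part of the comparison: reactants and products are the gas-phase ones in both media; right-hand side less left-hand side, taken between the separate, relaxed molecules of the two sides: that is either member's reaction energy; reaction energies are ranked with their signs, the more negative being the lower, and not ranked at 1.0 kcal/mol or less apart.

In the gas phase the reaction energy of the cyclobutyl member is -29.4 kcal/mol and that of the 2-chlorophenyl member -26.7 kcal/mol; the cyclobutyl member's reaction energy is the lower of the two, by 2.7 kcal/mol.

In a conductor-like polarizable continuum model of acetonitrile, -28.1 kcal/mol is computed as the reaction energy of the cyclobutyl member, -24.1 kcal/mol as that of the 2-chlorophenyl member: the cyclobutyl member is lower in reaction energy by 4.0 kcal/mol.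

On paper, the 2-chlorophenyl member's reaction forwards and the cyclobutyl member's backwards add up to an exchange, whose energy is the 2-chlorophenyl member's reaction energy less the cyclobutyl member's.

From the gas phase to the conductor-like model of acetonitrile, +1.3 kcal/mol is the shift of the cyclobutyl member's reaction energy and +2.6 kcal/mol that of the 2-chlorophenyl member's; the difference was +2.7 kcal/mol and becomes +4.0 kcal/mol: a change of 1.3 kcal/mol.

From 172 reactions of this class 217 pairs were formed and counted: by size, reaction energies shift by 0.7 kcal/mol in the median and differences change by 0.5 kcal/mol; eight in ten differences change by no more than 0.9 kcal/mol; 144 pairs can be ranked in the gas phase, and in the conductor-like model of acetonitrile the ranking is unchanged in 133, reversed in none and lost, as too close, in 11; that count includes this pair.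

For one more pair from the class, no correction is applied: the difference in the gas phase is taken over in the conductor-like model of acetonitrile, and eight times out of ten that misses by 0.9 kcal/mol or less; the lower member stays the lower in 133 of 144 pairs that can be ranked; one reaction energy alone shifts by 0.7 kcal/mol in the median, more than the 0.5 kcal/mol of a difference but short of double; what is measured is the change of medium, not the error of the continuum model.

Held against that rule, this pair's difference changes by 1.3 kcal/mol, outside the rule's 0.9 kcal/mol; and the cyclobutyl member keeps the lower reaction energy from the gas phase to the conductor-like model of acetonitrile.

How often such an estimate holds was counted on some computed cases of the class; for further cases it may hold less often.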